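`C=[C:7]=[N:8][C:1](=O)[C:5](C)=O`

C5-C7 and C5-C1: which of these two bonds has to be made, and which has to be broken, in `C=[C:7]=[N:8][C:1](=O)[C:5](C)=O>>C=[C:7]([N:8]=[C:1]=O)[C:5](C)=O`? Steps of two public data sets, computed anew, with the same pattern of forming, breaking and order-changing bonds between the same elements make up its class.

What is the reactant? It is a ketenimine with an acyl group on its nitrogen. A methylene end is double-bonded to C7, and C7 is double-bonded to N8, so C7 is the central atom of a chain of cumulated double bonds. N8 holds a single bond to C1, a carbonyl carbon. C1 bears its oxygen by a double bond and is joined by a single bond to C5, which is another carbonyl carbon. C5 bears its own oxygen and a methyl group, so two carbonyl groups stand side by side.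

What sits at the reacting atoms? C7 carries the methylene end and N8, and it has no hydrogen. N8 has two neighbours, C7 and C1, and no hydrogen either. The methyl group and the oxygen on C5 stay on C5 throughout the step.

Which bond goes which way? C5-C1 breaks and C5-C7 forms, so the acetyl group built around C5 passes from C1 to C7, across N8. In the same step, N8-C1 rises to a double bond and C7-N8 drops to a single bond.

What is new in the product? It is an alkene with an acetyl group and an isocyanate group on the same carbon, C7. C1 now bears N8 and its oxygen, each by a double bond.

What do the reacting atoms form at the saddle point? C1, N8, C7 and C5 form a ring of four atoms there.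

Gas phase, electronic energies, barriers from the minimum at the reactant end of the path; the geometries come from B3LYP-D3(BJ)/def2-SVP.

68.2 kcal/mol at M06-2X/def2-TZVP, 67.8 kcal/mol at ωB97M-V/def2-TZVP: this step's barrier moves by -0.4 kcal/mol between the two.

Of its class 135 steps are computed alike: for them that move has a median of +0.7 kcal/mol, and eight of ten lie between -1.7 kcal/mol and +2.5 kcal/mol: this step lies inside that span.

The barrier at M06-2X/def2-TZVP with the class's median added came within 2.4 kcal/mol of the barrier at ωB97M-V/def2-TZVP in eight of ten or more of these steps: allow for as much on a next step of the class.

On this step itself 68.2 kcal/mol with the median added gives 68.9 kcal/mol, 1.1 kcal/mol from the 67.8 kcal/mol at ωB97M-V/def2-TZVP: within that allowance; taken as it is, the barrier at M06-2X/def2-TZVP misses that at ωB97M-V/def2-TZVP by 0.4 kcal/mol; this step is one of the 135 steps counted.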